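Groups first, straight off the drawing of `CCC(=O)[C:3](=[CH2:9])[CH2:6][S@@:5](C)=[O:4]>>CCC(=O)[C:3]([CH2:9][O:4][S:5]C)=[CH2:6]`: C3 carries the carbonyl of an ethyl ketone, and C6 is a methylene joined to C3 and to the sulfur S5, which also bears a methyl group and O4. The step drawn here, read from left to right, is a [2,3]-sigmatropic rearrangement of an allylic sulfoxide or selenoxide (the Mislow-Evans type). The left side, `[CH2:9]=[C:3]([CH2:6][S@@:5](C)=[O:4])C(=O)CC`, is an enone with a sulfoxide on its allylic carbon: C3 is double-bonded to the terminal methylene C9. Its sulfur has three neighbours, C6, the methyl carbon and O4, and is drawn with a defined configuration. The right side, `[CH2:6]=[C:3]([CH2:9][O:4][S:5]C)C(=O)CC`, is a sulfenate ester: a chain runs from C3 through C9 and O4 to S5, and it ends in the methyl group. That sulfur has two neighbours and carries no configuration mark. On the product side, the new bond is C9-O4, which forms, and the lost bond is C6-S5, which breaks. As drawn, C3-C6 rises to a double bond, C9-C3 drops to a single bond, and S5-O4 drops to a single bond. At the transition state, the reacting atoms form a ring of five atoms. Electronic energies in the gas phase are used throughout; reaction energies are differences between the reactant and the product, each at its lowest located minimum; the geometries come from B3LYP-D3(BJ)/def2-SVP and stay the same at both levels. At M06-2X/def2-TZVP this step's reaction energy is 2.6 kcal/mol; at ωB97M-V/def2-TZVP it is 4.1 kcal/mol; that is a shift of +1.5 kcal/mol. Within the class, over 139 counted steps, the shift has its median at +1.4 kcal/mol; 0.0 kcal/mol to +2.2 kcal/mol holds eight of ten; among those counted, this step lies inside that span. As to a further step of the class, the reaction energy at ωB97M-V/def2-TZVP is estimated as the one at M06-2X/def2-TZVP plus 1.4 kcal/mol, with a margin of 1.4 kcal/mol, as far as that span reaches from the median; the margin is on the shift between the two levels alone, not on how accurate either level is. Worked on this step, 2.6 kcal/mol plus 1.4 kcal/mol makes 4.0 kcal/mol; the calculation at ωB97M-V/def2-TZVP has 4.1 kcal/mol; 0.1 kcal/mol apart, inside the margin.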